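`N[C:9]1=[N:2]C[C:8](=O)[C:4]1=O`

A: Start with the bonds. C8-N2 forms and C4-C8 breaks, both in the same step. Written out with labels, the reaction is `N[C:9]1=[N:2]C[C:8](=O)[C:4]1=O>>N[C:9]([N:2]1C[C:8]1=O)=[C:4]=O`.

B: So the reactant `N[C:9]1=[N:2]C[C:8](=O)[C:4]1=O` is a five-membered ring, with the two carbonyl carbons C8 and C4 next to each other and the amino group on C9?

A: Yes. C8 lets go of C4 and binds to N2. N2 already holds the methylene carbon, and that carbon already holds C8, so a three-membered ring closes in the product `NC(=C=O)N1CC1=O`.

B: And C4?

A: C4 keeps its oxygen and stays bound to C9. C4-C9 rises to a double bond, while C9-N2 drops to a single bond.

B: Which atoms take part at the saddle point?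

A: C8, N2, C9 and C4. At the saddle point the reacting atoms form a ring of four atoms.

B: Now the geometries. Where were the saddle point and the minima on both sides optimised?

A: At B3LYP-D3(BJ)/def2-SVP; every other level is a single point on those structures.

B: Then my questions are these. How high is the barrier at the level of the geometries? What do the other levels give on the same structures? And which convention do the energies use?

A: The convention comes before anything else: what follows is electronic energy at B3LYP-D3(BJ)/def2-SVP in the gas phase wherever nothing else is named, with each barrier counted from the minimum at the reactant end of the path. At the level of the optimisation itself, the calculation finds a barrier in electronic energy above the minimum at the reactant end of the path at B3LYP-D3(BJ)/def2-SVP in the gas phase that comes to 84.9 kcal/mol.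

B: What comes out once the dispersion term is left away?

A: That single point yields a barrier in electronic energy above the minimum at the reactant end of the path at B3LYP/def2-SVP//B3LYP-D3(BJ)/def2-SVP in the gas phase that comes to 84.6 kcal/mol.

B: And the third level?

A: There the computed value is a barrier in electronic energy above the minimum at the reactant end of the path at M06-2X/def2-TZVP//B3LYP-D3(BJ)/def2-SVP in the gas phase that comes to 85.9 kcal/mol.

B: The reaction energies, in the same order of levels?

A: From ring to product the optimisation has a reaction energy of 53.5 kcal/mol in electronic energy between the minima at the two ends of the path at B3LYP-D3(BJ)/def2-SVP in the gas phase. Next comes a reaction energy of 52.3 kcal/mol in electronic energy between the minima at the two ends of the path at B3LYP/def2-SVP//B3LYP-D3(BJ)/def2-SVP in the gas phase. The last of the three is a reaction energy of 51.5 kcal/mol in electronic energy between the minima at the two ends of the path at M06-2X/def2-TZVP//B3LYP-D3(BJ)/def2-SVP in the gas phase.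

B: Now the shifts of the barrier. What does the dispersion term do?

A: On that point, at B3LYP-D3(BJ)/def2-SVP, in electronic energy, the D3(BJ) dispersion term moves the barrier, counted from the minimum at the reactant end of the path, by 0.3 kcal/mol, which counts as about the same.

B: And the remaining level against that of the geometries?

A: Set against B3LYP-D3(BJ)/def2-SVP, M06-2X/def2-TZVP//B3LYP-D3(BJ)/def2-SVP moves the barrier, counted from the minimum at the reactant end of the path, by 1.0 kcal/mol, which counts as about the same, both in electronic energy in the gas phase.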